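`COc1ccc(/[CH:9]=[N+:7](/C)[O-:8])cc1.FC(F)[C:2]#[CH:1]`

The ring in which the bonds change holds five reacting atoms at the saddle point: C9, N7, O8, C1 and C2, labelled in the reaction as drawn, `COc1ccc(/[CH:9]=[N+:7](/C)[O-:8])cc1.FC(F)[C:2]#[CH:1]>>COc1ccc([C@H:9]2[N:7](C)[O:8][CH:1]=[C:2]2C(F)F)cc1`. The step drawn here, read from left to right, is a 1,3-dipolar cycloaddition of a nitrone to an alkyne.

Which atoms carry what on the left? C9 bears a hydrogen and the methoxyphenyl ring, and N7 bears a methyl group. N7 has the formal positive charge and O8 the formal negative one. In the other molecule, C1 is the terminal carbon with its hydrogen, and C2 bears the difluoromethyl group.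

Which bonds change? Two bonds form, C9-C2 and O8-C1. C9-N7 drops to a single bond. C2-C1 is drawn triple on the left and double on the right.

How high does the saddle point stand, and where does the product lie? The saddle point and the minima on both sides were optimised at B3LYP-D3(BJ)/def2-SVP. The level is B3LYP-D3(BJ)/def2-SVP in the gas phase, the energies are given in electronic energy and a barrier is counted from the separated molecules, unless something else is named. The calculation gives a barrier of 5.7 kcal/mol in electronic energy above the separated molecules at B3LYP-D3(BJ)/def2-SVP in the gas phase. For the whole step it gives a reaction energy of -50.5 kcal/mol in electronic energy between the separate, relaxed molecules of the two sides at B3LYP-D3(BJ)/def2-SVP in the gas phase.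

What do other levels give for this saddle point? Each of them is a single point on those same structures. Take the basis set alone, with B3LYP-D3(BJ)/def2-TZVP. This single point yields a barrier of 11.4 kcal/mol in electronic energy above the separated molecules at B3LYP-D3(BJ)/def2-TZVP//B3LYP-D3(BJ)/def2-SVP in the gas phase. Across the step there is a reaction energy of -42.0 kcal/mol in electronic energy between the separate, relaxed molecules of the two sides at B3LYP-D3(BJ)/def2-TZVP//B3LYP-D3(BJ)/def2-SVP in the gas phase. Going from B3LYP-D3(BJ)/def2-SVP to B3LYP-D3(BJ)/def2-TZVP//B3LYP-D3(BJ)/def2-SVP, in electronic energy in the gas phase, raises the barrier, counted from the separated molecules, by 5.7 kcal/mol.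

And B3LYP/6-31G(d)? Its single point yields a barrier of 13.8 kcal/mol in electronic energy above the separated molecules at B3LYP/6-31G(d)//B3LYP-D3(BJ)/def2-SVP in the gas phase. The step as a whole comes to a reaction energy of -44.0 kcal/mol in electronic energy between the separate, relaxed molecules of the two sides at B3LYP/6-31G(d)//B3LYP-D3(BJ)/def2-SVP in the gas phase. Going from B3LYP-D3(BJ)/def2-SVP to B3LYP/6-31G(d)//B3LYP-D3(BJ)/def2-SVP, in electronic energy in the gas phase, raises the barrier, counted from the separated molecules, by 8.1 kcal/mol.

What does another functional give, taken with its two basis sets? With M06-2X/6-31G(d) the calculation arrives at a barrier of 6.9 kcal/mol in electronic energy above the separated molecules at M06-2X/6-31G(d)//B3LYP-D3(BJ)/def2-SVP in the gas phase. The whole step there comes to a reaction energy of -56.4 kcal/mol in electronic energy between the separate, relaxed molecules of the two sides at M06-2X/6-31G(d)//B3LYP-D3(BJ)/def2-SVP in the gas phase. Going from B3LYP-D3(BJ)/def2-SVP to M06-2X/6-31G(d)//B3LYP-D3(BJ)/def2-SVP, in electronic energy in the gas phase, raises the barrier, counted from the separated molecules, by 1.2 kcal/mol.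

The last single point on these structures yields a barrier of 9.6 kcal/mol in electronic energy above the separated molecules at M06-2X/6-311+G(d,p)//B3LYP-D3(BJ)/def2-SVP in the gas phase. For the whole step it has a reaction energy of -50.5 kcal/mol in electronic energy between the separate, relaxed molecules of the two sides at M06-2X/6-311+G(d,p)//B3LYP-D3(BJ)/def2-SVP in the gas phase. Going from B3LYP-D3(BJ)/def2-SVP to M06-2X/6-311+G(d,p)//B3LYP-D3(BJ)/def2-SVP, in electronic energy in the gas phase, raises the barrier, counted from the separated molecules, by 3.9 kcal/mol.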